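`C[C:2](C)=[N+:7](C(F)F)[B-:3](F)(F)[CH2:6][CH:8]=[CH2:1]>>C[C:2](C)([CH2:1][CH:8]=[CH2:6])[N:7](C(F)F)[B:3](F)F`

`C[N+:7]([B-:3](F)(F)[CH2:6][CH:8]=[CH2:1])=[C:2](C)C>>C[N:7]([B:3](F)F)[C:2](C)(C)[CH2:1][CH:8]=[CH2:6]`

One class holds both reactions shown: taken from left to right as drawn, either one is a transfer of the allyl group from boron to the imine carbon within the adduct of an allylborane with an imine, over a ring of six, giving an aminoborane.

The single change between the two structures is the group on N7: a difluoromethyl group in the difluoromethyl member, a methyl group in the methyl member. On the left-hand side, each member is one molecule with a positive formal charge on N7 and a negative formal charge on B3. N7 is doubly bonded to C2, which carries two methyl groups, and singly bonded to B3. B3 carries two fluorine atoms and an allyl chain attached through C6, in which C8 is doubly bonded to C1. On the right-hand side, each member is again one molecule, now with no formal charges, and B3 has three neighbours. The new bond is C1-C2, and C6-B3 is lost. C8-C6 rises to a double bond, C1-C8 drops to a single bond, and N7-C2 drops to a single bond. The allyl chain thus stands on C2 through C1, with C6 as its methylene end. On both sides of each reaction the changed group sits on N7, an atom whose bonds change, and its attached carbon lies two bonds from C2 and two bonds from B3.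

A reaction energy is, for both members, the difference between the reactant and the product, each at its lowest located minimum, left-hand side subtracted from right-hand side; gas phase and electronic energy are common to the four reaction energies; structures are not part of the comparison: reactants and products are those optimised at B3LYP-D3(BJ)/def2-SVP for both levels; lower means further towards the negative; at 1.0 kcal/mol or less apart, two reaction energies are too close to call. The difluoromethyl member's reaction energy at B3LYP-D3(BJ)/def2-SVP amounts to -21.3 kcal/mol, the methyl member's to -13.4 kcal/mol, so that the difluoromethyl member lies 7.9 kcal/mol lower. The reaction energies at B3LYP-D3(BJ)/def2-TZVP are -20.2 kcal/mol (the difluoromethyl member) and -12.5 kcal/mol (the methyl member); the difference comes to 7.7 kcal/mol, and the lower value belongs to the difluoromethyl member. Run the methyl member's reaction forwards and the difluoromethyl member's backwards, on paper: the energy of that exchange is the methyl member's reaction energy less the difluoromethyl member's. The difluoromethyl member's reaction energy shifts by +1.1 kcal/mol between B3LYP-D3(BJ)/def2-SVP and B3LYP-D3(BJ)/def2-TZVP; the methyl member's shifts by +0.9 kcal/mol; with its sign, the difference is +7.9 kcal/mol before and +7.7 kcal/mol after the change, 0.2 kcal/mol apart. From 134 reactions of this class 182 pairs were formed and counted: the median shift of a reaction energy is 0.9 kcal/mol in size, the median change of a difference 0.4 kcal/mol; eight in ten differences change by 0.8 kcal/mol or less; ranking is possible at B3LYP-D3(BJ)/def2-SVP for 102 pairs: at B3LYP-D3(BJ)/def2-TZVP the ranking comes out the same in 90, opposite in none, too close to call in 12; the pairs counted for the class include this pair. If a further pair from the class is to be judged, the difference at B3LYP-D3(BJ)/def2-TZVP can be put equal to the one at B3LYP-D3(BJ)/def2-SVP, a rule that is off by 0.8 kcal/mol or less eight times out of ten; in 90 of the 102 ranked pairs the lower member stays the same; a difference changes by 0.4 kcal/mol in the median, a reaction energy on its own shifts by 0.9 kcal/mol: at least twice as much; the accuracy of either level is not what these counts test. This pair: a change of 0.2 kcal/mol in the difference, within the 0.8 kcal/mol that covers eight pairs in ten; the difluoromethyl member stays the lower member, at B3LYP-D3(BJ)/def2-SVP and at B3LYP-D3(BJ)/def2-TZVP.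

How often such an estimate holds was counted on some computed cases of the class; for further cases it may hold less often.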